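When this azide meets this alkyne, which carbon bonds to which nitrogen, and how high is the barrier each way?

Let us begin with the two molecules as drawn. The azide is `C=CC[N:7]=[N+:5]=[N-:2]`. The allyl group sits on N7, N5 stands in the middle of the nitrogen chain, and N2 is the terminal nitrogen, with no group on it. The alkyne is `FC(F)[C:4]#[CH:6]`. C4 carries the difluoromethyl group and C6 carries a hydrogen. The two ends of the azide can meet the two ends of the triple bond in two ways, and each way closes a five-membered ring.

One way is the substituted carbon at substituted nitrogen path, drawn as `C=CC[N:7]=[N+:5]=[N-:2].FC(F)[C:4]#[CH:6]>>C=CC[n:7]1[n:5][n:2][cH:6][c:4]1C(F)F`. Here N7-C4 forms and N2-C6 forms. In the product, `C=CCn1nncc1C(F)F`, the carbon with the difluoromethyl group is bonded directly to the nitrogen with the allyl group. The other way is the substituted carbon at terminal nitrogen path, drawn as `C=CC[N:7]=[N+:5]=[N-:2].FC(F)[C:4]#[CH:6]>>C=CC[n:7]1[n:5][n:2][c:4](C(F)F)[cH:6]1`. Here N7-C6 forms and N2-C4 forms. In its product, `C=CC[n:7]1[cH:6][c:4](C(F)F)[n:2][n:5]1`, C6 and its hydrogen stand between N7 and C4.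

What might one foresee from these drawings alone? The forecaster mistook N2 for the nucleophilic end, which in an azide is the substituted nitrogen, N7, and reasoned that C6 should be the electrophilic carbon. On that basis, it reasoned that pairing N2 with C6 would suit the substituted carbon at substituted nitrogen path, but it judged that this bias should be small. The forecaster argued that the allyl and difluoromethyl groups on neighbouring ring atoms would raise the barrier of that same path. The forecaster thought that the other path would keep the two groups apart. The forecaster expected that the substituted carbon at terminal nitrogen path would have the lower barrier.

The level is ωB97M-V/def2-TZVP//B3LYP-D3(BJ)/def2-SVP in the gas phase, the energies are given in electronic energy and a barrier is counted from the separated molecules, unless something else is named. The blind forecast that the substituted carbon at terminal nitrogen path would have the lower barrier does not hold: the barrier in electronic energy above the separated molecules at ωB97M-V/def2-TZVP//B3LYP-D3(BJ)/def2-SVP in the gas phase on the substituted carbon at substituted nitrogen path, 16.2 kcal/mol, and that on the substituted carbon at terminal nitrogen path, 16.7 kcal/mol, are about the same.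

Now let us walk along each path to its saddle point. On the first path, the optimised structure has N7-C4 at 2.17 Å and N2-C6 at 2.19 Å at the transition state of the substituted carbon at substituted nitrogen path. To follow the progress of these bonds we need one convention: the bond orders are of Wiberg's kind, in the IAO basis, at B3LYP-D3(BJ)/def2-SVP. N7-C4 has covered 21% of the way to its product bond order at the transition state of the substituted carbon at substituted nitrogen path, and N2-C6 has covered 22% of the way to its product bond order. Put side by side, N7-C4 at the transition state of the substituted carbon at substituted nitrogen path, 2.17 Å, and N2-C6, 2.19 Å, are about the same, and N2-C6 and N7-C4 are about equally far along at the transition state of the substituted carbon at substituted nitrogen path.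

Turn to the second path, where the saddle point has N7-C6 at 2.16 Å and N2-C4 at 2.22 Å at the transition state of the substituted carbon at terminal nitrogen path. Here N7-C6 at the transition state of the substituted carbon at terminal nitrogen path, 2.16 Å, is shorter than N2-C4, 2.22 Å. N7-C6 has covered 22% of the way to its product bond order at the transition state of the substituted carbon at terminal nitrogen path, and N2-C4 has covered 20% of the way to its product bond order. On progress, N7-C6 and N2-C4 are about equally far along at the transition state of the substituted carbon at terminal nitrogen path. As for the position on the path, the transition state is early in both paths.

So what about your question on the two barriers? Set against each other, the barrier in electronic energy above the separated molecules at ωB97M-V/def2-TZVP//B3LYP-D3(BJ)/def2-SVP in the gas phase of the substituted carbon at terminal nitrogen path and that of the substituted carbon at substituted nitrogen path lie 0.5 kcal/mol apart, which counts as about the same. The substituted carbon at substituted nitrogen path and the substituted carbon at terminal nitrogen path lie too close to name a winner.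

You can also look at a second pair of barriers for the two saddle points: the barrier in electronic energy above the separated molecules at B3LYP-D3(BJ)/def2-SVP in the gas phase on the substituted carbon at terminal nitrogen path, 11.0 kcal/mol, is higher than that on the substituted carbon at substituted nitrogen path, 9.6 kcal/mol. Finally, for the two ring products, the reaction energy in electronic energy between the separate, relaxed molecules of the two sides at ωB97M-V/def2-TZVP//B3LYP-D3(BJ)/def2-SVP in the gas phase on the substituted carbon at terminal nitrogen path, -80.1 kcal/mol, is lower than that on the substituted carbon at substituted nitrogen path, -78.2 kcal/mol.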